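Start at the reactant end of the path, where every bond still stands as drawn on the left: `Clc1ccc([C:4]#[N+:1][S-:8])cc1.Br[C:7]#[CH:3]>>Clc1ccc(-[c:4]2[n:1][s:8][c:7](Br)[cH:3]2)cc1`. Trust only what the drawing allows. On one side stands `[S-:8][N+:1]#[C:4]c1ccc(Cl)cc1`. Its carbon C4 carries a chlorinated benzene ring and is joined by a triple bond to N1, which holds a positive formal charge; N1 is in turn bonded to S8, which holds a negative formal charge. On the other side stands `[CH:3]#[C:7]Br`. There C7 bears the bromine, C3 bears the hydrogen, and a triple bond links the two carbons. At this end C4 has no bond to C3, and S8 has no bond to C7. The drawing on the right demands both: C4-C3 forms and S8-C7 forms. C4-N1 and C3-C7 are drawn as triple bonds on the left and as ring bonds on the right. The drawn product, `Clc1ccc(-c2cc(Br)sn2)cc1`, holds a five-membered ring with one nitrogen, one sulfur and three carbons; the bromine remains on the carbon next to sulfur, and the chlorinated benzene ring stands on the carbon next to nitrogen.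

As drawn, from left to right, this step is a 1,3-dipolar cycloaddition of a nitrile sulfide to an alkyne.

Any claim about this step rests on stated terms: energies are given in electronic energy at B3LYP-D3(BJ)/def2-SVP in the gas phase, unless something else is named, and a barrier is counted from the complex of the two partners. For the bonds, charges are IAO charges and bond orders are Wiberg bond orders in the IAO basis.

A doubter wants a place on the path before a height. Where does the transition state lie? The transition state comes at 22% of the stretch of the path in which the bonds change. A place needs atoms to go with it. Inspect C4 and C3, and S8 and C7, at that point: 22% into the stretch of the path in which the bonds change, the electronic energy at B3LYP-D3(BJ)/def2-SVP in the gas phase stands at 14.0 kcal/mol above the complex of the two partners; C4-C3 is 2.33 Å long (bond order 0.22), S8-C7 is 2.77 Å long (0.20).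

How high is that transition state, and what does a second level say of it? The calculation gives a 14.0 kcal/mol barrier in electronic energy above the complex of the two partners at B3LYP-D3(BJ)/def2-SVP in the gas phase. Beside it stands a 16.3 kcal/mol barrier in electronic energy above the complex of the two partners at ωB97M-V/def2-TZVP//B3LYP-D3(BJ)/def2-SVP in the gas phase.

How far have the bond changes come at this transition state? Judged by how far the bond changes have come at the transition state, 18% on average (under 40% early, over 60% late), the transition state is early; the per cent of the stretch says where it lies on the way, which is another measure. The path has a single stage.

Now the other end of the stretch. What do C4-C3 and S8-C7 look like where the stretch closes? 100% into the stretch of the path in which the bonds change, the electronic energy at B3LYP-D3(BJ)/def2-SVP in the gas phase stands at 66.0 kcal/mol below the complex of the two partners; C4-C3 is 1.48 Å long (bond order 1.18), S8-C7 is 1.87 Å long (1.08).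

The point at 100% of that stretch is not the path's end: its energy stands 12.7 kcal/mol above the minimum at the product end of the path. The step carries a reaction energy of -78.7 kcal/mol in electronic energy between the minima at the two ends of the path at B3LYP-D3(BJ)/def2-SVP in the gas phase. This step's reaction energy is better taken from ωB97M-V/def2-TZVP, which on the same geometries gives -86.7 kcal/mol.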